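The forecaster thought at once of a carbon handed from one heteroatom to its neighbour across an amide unit. The reactant is `CC(=O)N(N)CO` and the product is `C/C(=N/N)OCO`; with labels the step is `C[C:1](=[O:4])[N:3](N)[CH2:2]O>>C/[C:1]([O:4][CH2:2]O)=[N:3]/N`. The drawn structures show what must change. C2 carries a hydroxyl group and sits on N3 in the reactant and on O4 in the product. C2-N3 breaks and C2-O4 forms. C1-O4 drops to a single bond, and N3-C1 rises to a double bond. The four reacting atoms C1, O4, C2 and N3 make up a four-membered ring at the saddle point.

The forecaster reasoned that squeezing a saturated carbon into such a small ring should cost a great deal of energy. It thought that two things would soften this. The forecaster pictured positive charge building on the migrating carbon, and it expected the hydroxyl oxygen on that carbon to take up part of that charge. It also expected the amino group on the nitrogen to help that nitrogen as the departing partner. The forecaster held that the product gives up the amide's special stability, so it expected the product to lie above the reactant in energy. The forecaster concluded that the transition state should be late. For the geometry it expected the breaking bond to be stretched beyond its reactant length, and it expected the forming bond to be the shorter of the two.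

Now the saddle point as calculated. The geometry there has C2-O4 at 2.24 Å and C2-N3 at 2.26 Å at the transition state. On what the next numbers mean: the bond orders are of Wiberg's kind, in the IAO basis and the charges are IAO charges, at B3LYP-D3(BJ)/def2-SVP on the data set's geometries. The calculation gives a C2-O4 bond order of 0.27 at the transition state and a C2-N3 bond order of 0.32. The two bonds inside the amide unit show an N3-C1 bond order of 1.47 and a C1-O4 bond order of 1.43. The charges the calculation gives are 0.08 e on C2, -0.34 e on N3 and -0.51 e on O4. On how far each of the two bonds to C2 has come: C2-O4 has made 30% of its change in bond order, and C2-N3 has made 67% of its change in bond order. On the pair as a whole: the two forming and breaking bonds have made 48% of their change in bond order on average.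

The next question is how high the saddle point stands. A word on conventions: energies are given in electronic energy at B3LYP-D3/TZVP in the gas phase, unless something else is named, and a barrier is counted from the reactant as the data set optimised it on its own. The energies are the RGD1 data set's own, at B3LYP-D3/TZVP; the set assigned the saddle point to this reaction with a trained classifier and reports no path followed from it at a DFT level; bond orders and charges are ours, at B3LYP-D3(BJ)/def2-SVP on the data set's geometries. The calculation gives a barrier of 61.1 kcal/mol in electronic energy at B3LYP-D3/TZVP in the gas phase (above the reactant as the data set optimised it on its own). Between the two sides it gives a reaction energy of 18.5 kcal/mol in electronic energy at B3LYP-D3/TZVP in the gas phase (between the molecules of the two sides, each as the data set optimised it on its own). For the way back the calculation gives a reverse barrier of 42.6 kcal/mol in electronic energy at B3LYP-D3/TZVP in the gas phase (above the product as the data set optimised it on its own).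

That leaves the verdicts, item by item. On the height: the blind forecast of 47.0 kcal/mol for the barrier in electronic energy at B3LYP-D3/TZVP in the gas phase (above the reactant as the data set optimised it on its own) came out 14.1 kcal/mol too low. On the position of the saddle point: the blind forecast that the transition state would be late does not hold: the transition state is central. On the forming bond: the blind forecast of 1.95 Å for C2-O4 at the transition state came out 0.29 Å too short. On the breaking bond: the forecast of 2.10 Å for C2-N3 came out 0.16 Å too short.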